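The bonds at issue in `O=C(C(F)(F)F)[c:3]1nc[cH:5][n:2][n:1]1.CC(C)C[C:4]#[CH:9]>>CC(C)C[c:4]1[cH:5]cn[c:3](C(=O)C(F)(F)F)[cH:9]1.[N:2]#[N:1]` are four: C3-C9 and C5-C4 form, while C3-N1 and N2-C5 break. One partner is a six-membered ring of three nitrogen atoms and three carbon atoms, and it carries a trifluoroacetyl group. That group stands on C3, and C5 is the ring carbon bonded to N2. The other partner is a terminal alkyne: C9 bears hydrogen and C4 bears the isobutyl group. N1 and N2 are neighbours in the ring, and they leave as dinitrogen. How high is the barrier of this one step? From which starting point is it counted, and how far does the number move with the method and with a continuum solvent?

As drawn, from left to right, this step is a Diels-Alder reaction of a triazine or pyridazine with an alkyne in which dinitrogen leaves in the same kinetic step. From the saddle point the path followed at this level leads down to the aromatic ring and dinitrogen and passes the bicyclic adduct's geometry without stopping at a minimum.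

A height needs a stated convention. Here, unless the sentence names something else, read every energy as electronic energy at ωB97M-V/def2-TZVP on geometries from B3LYP-D3(BJ)/def2-SVP in the gas phase and every barrier as measured from the separated molecules. The calculation places the saddle point at a barrier that comes to 20.1 kcal/mol above the separated molecules, in electronic energy at ωB97M-V/def2-TZVP//B3LYP-D3(BJ)/def2-SVP in the gas phase.

The two partners also form a complex at the reactant end of the path. That minimum offers a second zero for the same saddle point, which then has a barrier that comes to 26.5 kcal/mol above the complex of the two partners, in electronic energy at ωB97M-V/def2-TZVP//B3LYP-D3(BJ)/def2-SVP in the gas phase. The geometries come from another level, and the gap between the two zeros can be stated there as well: counted from the complex of the two partners the barrier in electronic energy at B3LYP-D3(BJ)/def2-SVP in the gas phase is 9.0 kcal/mol higher than counted from the separated molecules. The depth of the complex is no sharp number here: in a double-zeta basis close partners borrow each other's basis functions, and that lowers both the complex and the transition state by a few kcal/mol against the separated molecules.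

The next variable is the method. The geometries stay fixed while the energy is evaluated anew. Which values does one saddle point take across the methods? On the geometries optimised at B3LYP-D3(BJ)/def2-SVP, the saddle point's and those of the minima on both sides, the barrier in electronic energy above the separated molecules in the gas phase comes to 16.7 kcal/mol at B3LYP-D3(BJ)/def2-SVP, 24.7 kcal/mol at B3LYP/6-31G(d), 17.8 kcal/mol at M06-2X/6-31G(d), 20.2 kcal/mol at ωB97X-D/def2-SVP and 20.1 kcal/mol at ωB97M-V/def2-TZVP. Each change can also be stated against the level of the geometries. Going from B3LYP-D3(BJ)/def2-SVP to B3LYP/6-31G(d)//B3LYP-D3(BJ)/def2-SVP, in electronic energy in the gas phase, raises the barrier, counted from the separated molecules, by 8.0 kcal/mol. Likewise, going from B3LYP-D3(BJ)/def2-SVP to M06-2X/6-31G(d)//B3LYP-D3(BJ)/def2-SVP, in electronic energy in the gas phase, raises the barrier, counted from the separated molecules, by 1.1 kcal/mol. For the remaining double-zeta entry, going from B3LYP-D3(BJ)/def2-SVP to ωB97X-D/def2-SVP//B3LYP-D3(BJ)/def2-SVP, in electronic energy in the gas phase, raises the barrier, counted from the separated molecules, by 3.5 kcal/mol.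

Continuum solvent comes last, again at the level of the geometries, with two models for each of two solvents. At B3LYP-D3(BJ)/def2-SVP, in electronic energy, a conductor-like polarizable continuum model of acetonitrile in place of the gas phase raises the barrier, counted from the separated molecules, by 1.4 kcal/mol. The second model of that solvent enters next: at B3LYP-D3(BJ)/def2-SVP, in electronic energy, the SMD (solvation model based on density) continuum model of acetonitrile in place of the gas phase raises the barrier, counted from the separated molecules, by 2.7 kcal/mol. Turning to the other solvent, at B3LYP-D3(BJ)/def2-SVP, in electronic energy, a conductor-like polarizable continuum model of toluene in place of the gas phase moves the barrier, counted from the separated molecules, by 0.9 kcal/mol: the two values count as about the same. With its second model, at B3LYP-D3(BJ)/def2-SVP, in electronic energy, the SMD (solvation model based on density) continuum model of toluene in place of the gas phase raises the barrier, counted from the separated molecules, by 2.6 kcal/mol.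

The last question is where the step leads, and the structures answer part of it: to a ring with one nitrogen atom, and to dinitrogen. The step has a reaction energy that comes to -103.6 kcal/mol between the minima at the two ends of the path, in electronic energy at ωB97M-V/def2-TZVP//B3LYP-D3(BJ)/def2-SVP in the gas phase. The calculation also reports a reaction energy that comes to -100.8 kcal/mol between the minima at the two ends of the path, in electronic energy at B3LYP-D3(BJ)/def2-SVP in the gas phase.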